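What sits on the reacting atoms? The step as drawn is `COC(=O)[c:3]1oc(=O)[cH:1][cH:7][cH:2]1.C[C:6]#[CH:8]>>COC(=O)[C@:3]12OC(=O)[C@H:1]([CH:7]=[CH:2]1)[C:6](C)=[CH:8]2`. C3 carries the ester group and is bonded to the ring oxygen. C1 carries a hydrogen and stands next to the lactone carbonyl. In the other partner, C6 carries the methyl group and C8 a hydrogen. The step drawn here, read from left to right, is a Diels-Alder reaction of a 2-pyrone with an alkyne. Two bonds form, C1-C6 and C3-C8.

What could one say about the barrier from these structures alone? The forecaster reasoned that the lactone carbonyl and the ester group would pull density from the ring. It judged that the single methyl group would push in too little to draw the partners together. The forecaster expected the alkyne to react slowly because the triple bond would have to bend and its orbitals would be less available.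

And the energy of the whole change? The forecaster reasoned that trading two pi bonds for two single bonds should pay well. It argued that the lost conjugation of the ring and the tense bicyclic product should take part of that gain back.

Before any number can mean anything, its terms have to be fixed: what follows is electronic energy at ωB97M-V/def2-TZVP on geometries from B3LYP-D3(BJ)/def2-SVP in the gas phase wherever nothing else is named, with each barrier counted from the separated molecules. How high, then, is the saddle point? The calculation gives a barrier in electronic energy above the separated molecules at ωB97M-V/def2-TZVP//B3LYP-D3(BJ)/def2-SVP in the gas phase that comes to 23.0 kcal/mol. The blind forecast of 27.0 kcal/mol for the barrier in electronic energy above the separated molecules at ωB97M-V/def2-TZVP//B3LYP-D3(BJ)/def2-SVP in the gas phase came out 4.0 kcal/mol too high.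

Is a bare electronic energy enough, though? Zero-point motion enters in a barrier in electronic energy with zero-point energy above the separated molecules at ωB97M-V/def2-TZVP//B3LYP-D3(BJ)/def2-SVP in the gas phase that comes to 23.9 kcal/mol. Next comes a barrier in enthalpy above the separated molecules at ωB97M-V/def2-TZVP//B3LYP-D3(BJ)/def2-SVP in the gas phase that comes to 23.2 kcal/mol. The free energy needs asking about too, and here stands a barrier in free energy (harmonic, 1 atm) above the separated molecules at ωB97M-V/def2-TZVP//B3LYP-D3(BJ)/def2-SVP in the gas phase that comes to 35.8 kcal/mol. Treating the low modes apart yields a barrier in free energy (low modes after Grimme, 1 atm) above the separated molecules at ωB97M-V/def2-TZVP//B3LYP-D3(BJ)/def2-SVP in the gas phase that comes to 36.2 kcal/mol. The standard state of a free energy says at what pressure or concentration each species is counted: a gas at a fixed pressure, a dissolved species at a fixed concentration. On the footing of concentration stands a barrier in free energy (harmonic, 1 M) above the separated molecules at ωB97M-V/def2-TZVP//B3LYP-D3(BJ)/def2-SVP in the gas phase that comes to 33.9 kcal/mol. The low-mode treatment on that footing brings a barrier in free energy (low modes after Grimme, 1 M) above the separated molecules at ωB97M-V/def2-TZVP//B3LYP-D3(BJ)/def2-SVP in the gas phase that comes to 34.3 kcal/mol.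

Where should the count start? The two partners can also meet in a complex, and that minimum offers a zero of its own. Counted from it, the climb is a barrier in electronic energy above the complex of the two partners at ωB97M-V/def2-TZVP//B3LYP-D3(BJ)/def2-SVP in the gas phase that comes to 29.3 kcal/mol. The free energy from that same start shows a barrier in free energy (low modes after Grimme, 1 M) above the complex of the two partners at ωB97M-V/def2-TZVP//B3LYP-D3(BJ)/def2-SVP in the gas phase that comes to 31.0 kcal/mol. How far apart do the two zeros lie? Counted from the complex of the two partners the barrier in electronic energy at B3LYP-D3(BJ)/def2-SVP in the gas phase is 8.5 kcal/mol higher than counted from the separated molecules. One caution: in a basis of this size each partner borrows the other's basis functions once the two are close, which lowers the complex and the transition state by a few kcal/mol against the separated molecules (basis-set superposition).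

Where does the step lead? The step has a -24.8 kcal/mol reaction energy in electronic energy between the minima at the two ends of the path at B3LYP-D3(BJ)/def2-SVP in the gas phase. The path shows a -30.4 kcal/mol reaction energy in electronic energy between the minima at the two ends of the path at ωB97M-V/def2-TZVP//B3LYP-D3(BJ)/def2-SVP in the gas phase. The two sides show a -36.7 kcal/mol reaction energy in electronic energy between the separate, relaxed molecules of the two sides at ωB97M-V/def2-TZVP//B3LYP-D3(BJ)/def2-SVP in the gas phase. The blind forecast of -26.0 kcal/mol for the reaction energy in electronic energy between the separate, relaxed molecules of the two sides at ωB97M-V/def2-TZVP//B3LYP-D3(BJ)/def2-SVP in the gas phase came out 10.7 kcal/mol too high.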